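Let us put the whole change on the board and read it slowly: `O=c1o[cH:4][cH:1][cH:2][cH:5]1.c1ccc([C:8]#[CH:6])nc1>>O=C1O[C@@H:4]2[CH:1]=[CH:2][C@H:5]1[C:8](c1ccccn1)=[CH:6]2`. On the left, the six-membered ring of the pyrone holds C5 directly beside the carbonyl carbon and C4 directly beside the ring oxygen, with C1 and C2 between them. On the alkyne, C8 carries the pyridine ring, and C6 is the terminal carbon with its hydrogen. Two bonds form: C5-C8 joins the carbon beside the carbonyl to the carbon bearing the pyridine ring, and C4-C6 joins the carbon beside the ring oxygen to the terminal carbon. C5-C2 and C1-C4 each drop to a single bond, and C2-C1 rises to a double bond. C8-C6 goes from triple to double. Three two-atom bridges then join C4 and C5: the ring oxygen with the carbonyl carbon, C1 with C2, and C6 with C8.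

As drawn, from left to right, this step is a Diels-Alder reaction of a 2-pyrone with an alkyne.

How high is the saddle point between these two ends? And when we say "the barrier", which of its several numbers do we mean? Before any number, we fix our terms: what follows is electronic energy at ωB97M-V/def2-TZVP on geometries from B3LYP-D3(BJ)/def2-SVP in the gas phase wherever nothing else is named, with each barrier counted from the separated molecules.

We begin with the plain climb, and the calculation places the saddle point behind a barrier in electronic energy above the separated molecules at ωB97M-V/def2-TZVP//B3LYP-D3(BJ)/def2-SVP in the gas phase that comes to 21.5 kcal/mol. With the zero-point energy of the vibrations counted in, we arrive at a barrier in electronic energy with zero-point energy above the separated molecules at ωB97M-V/def2-TZVP//B3LYP-D3(BJ)/def2-SVP in the gas phase that comes to 22.0 kcal/mol.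

What happens when we move on to heat? The enthalpy of activation is the enthalpy of the saddle point minus that of the separated molecules, the heat needed at constant pressure to bring them there. For this step we write down a barrier in enthalpy above the separated molecules at ωB97M-V/def2-TZVP//B3LYP-D3(BJ)/def2-SVP in the gas phase that comes to 21.7 kcal/mol.

The move to free energy brings us to a barrier in free energy (harmonic, 1 atm) above the separated molecules at ωB97M-V/def2-TZVP//B3LYP-D3(BJ)/def2-SVP in the gas phase that comes to 34.7 kcal/mol. A different treatment of the low modes leads to a barrier in free energy (low modes after Grimme, 1 atm) above the separated molecules at ωB97M-V/def2-TZVP//B3LYP-D3(BJ)/def2-SVP in the gas phase that comes to 35.7 kcal/mol.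

One choice remains on the board, the standard state. With the harmonic treatment, we now have a barrier in free energy (harmonic, 1 M) above the separated molecules at ωB97M-V/def2-TZVP//B3LYP-D3(BJ)/def2-SVP in the gas phase that comes to 32.8 kcal/mol. With the low modes treated as before, we have a barrier in free energy (low modes after Grimme, 1 M) above the separated molecules at ωB97M-V/def2-TZVP//B3LYP-D3(BJ)/def2-SVP in the gas phase that comes to 33.8 kcal/mol.

Where does the step lead? The calculation has a reaction energy in electronic energy between the minima at the two ends of the path at B3LYP-D3(BJ)/def2-SVP in the gas phase that comes to -33.0 kcal/mol. The step shows a reaction energy in electronic energy between the minima at the two ends of the path at ωB97M-V/def2-TZVP//B3LYP-D3(BJ)/def2-SVP in the gas phase that comes to -36.0 kcal/mol.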